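Start with the groups on the reacting atoms, which you can read straight off the drawing: `CC(=O)c1cc[c:8]([O:5]/[C:4](C)=[N:9]/C)cc1>>CC(=O)c1cc[c:8]([N:9](C)[C:4](C)=[O:5])cc1`. The step drawn here, read from left to right, is a Chapman rearrangement. What does C4 carry in the reactant? It bears a methyl group, a double bond to N9 and a single bond to O5. And N9? Beyond C4 it carries one methyl group, so it has no hydrogen on it. O5 links C4 to C8, and C8 is a carbon of a six-membered benzene ring. What else sits on that ring? The two carbons next to C8 each bear a hydrogen, and an acetyl group stands para to C8. You are looking, then, at an aryl imidate with a ketone on its ring. The acetyl group is drawn alike on both sides of the arrow, and none of its atoms carries a label.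

Which bonds change? Four of them, all around the labelled atoms. C8-N9 forms and C8-O5 breaks, in the same step. O5-C4 rises to a double bond and C4-N9 drops to a single bond. Does anything enter or leave? No: reactant and product are isomers, and neither carries a formal charge.

What is new in the product, then? C8 now bears nitrogen in place of oxygen, N9 holds the ring, its methyl group and C4, and C4 has become the carbonyl carbon of an amide, with a double bond to O5.

Barriers from the reactant at its lowest located minimum, in electronic energy, in the gas phase, on geometries optimised at B3LYP-D3(BJ)/def2-SVP. 37.1 kcal/mol at B3LYP-D3(BJ)/def2-SVP, 37.1 kcal/mol at ωB97M-V/def2-TZVP: this step's barrier moves by 0.0 kcal/mol between the two. Over 117 steps of the class, computed alike, that change has a median of +0.3 kcal/mol; its middle eight tenths run from -0.8 kcal/mol to +1.3 kcal/mol: this step lies inside that span. Between B3LYP-D3(BJ)/def2-SVP and ωB97M-V/def2-TZVP the class's median move is small, +0.3 kcal/mol: on a next step of this class computed alike it is the allowance that counts: 1.1 kcal/mol around the barrier at B3LYP-D3(BJ)/def2-SVP with the median added, as in eight of ten or more of these steps. On this step itself 37.1 kcal/mol with the median added gives 37.4 kcal/mol, 0.3 kcal/mol from the 37.1 kcal/mol at ωB97M-V/def2-TZVP: within that allowance; with nothing added the two barriers lie 0.0 kcal/mol apart; this step is itself among the 117 steps counted.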